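The forecaster could look at the drawn structures, and it could see no number of the calculation. The drawing is this: `[c:3]1([O-:8])cc(Cl)ccc1/N=C/c1coc2ccccc2c1=O.[CH3:2][Cl:7]>>c1(Cl)ccc(/N=C/c2coc3c(cccc3)c2=O)[c:3](c1)[O:8][CH3:2].[Cl-:7]`. The drawing shows an SN2 attack on an alkyl halide by an aryloxide. In the substrate O8 carries the formal negative charge and stands on the ring carbon C3. In the chloromethane C2 carries Cl7. O8-C2 forms and C2-Cl7 breaks. A sceptic has to ask three things here: how high the barrier stands, how long O8-C2 is at the saddle point, and how long C2-Cl7 is there.

The forecaster reasoned that the charge on O8 would spread into the ring and on through the imine group into the ring system beyond. It reasoned that the ring chlorine would withdraw further. The forecaster concluded that this anion should be a weak nucleophile. The forecaster argued that a plain phenoxide would face a barrier of its own, and that this stabilised anion should face a taller one. It expected little driving force, because the delocalisation would be lost on methylation. The forecaster assumed that free energy corrections would be small and slightly positive. For the two lengths it reasoned that a weak nucleophile and a small driving force would put the transition state near the centre. The forecaster expected C2-Cl7 to be clearly stretched beyond its length in the reactant. The forecaster argued that a stabilised oxygen would need a closer approach to C2 than a reactive alkoxide. It guessed one figure for the barrier and one for each length.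

A neural network potential named OrbMol v2 provided both energies and geometries. Counting starts at the partners' complex, in gas-phase free energy (low modes after Grimme, at 298 K and 1 atm), if nothing else is said.

How high does the step stand? The calculation arrives at a 19.8 kcal/mol barrier. The blind forecast of 20.0 kcal/mol for the barrier turned out 0.2 kcal/mol too high. The path started from a single initial conformer.

What does the saddle point look like around C2? The optimised structure shows an angle O8-C2-Cl7 of 177° in the transition structure. Before any talk of how far the bonds have changed, the terms need fixing. The charges and the Wiberg bond orders are from GFN2-xTB. How far, then, have the bonds changed? The transition state shows a bond order of 0.37 for O8-C2 in the transition structure and a bond order of 0.51 for C2-Cl7, beside a bond order of 1.36 for C3-O8. Where has the charge gone? The substrate has given up charge at the transition state, and the chloromethane has taken up charge at the transition state.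

Now the lengths, the forming bond to begin with. The computed saddle point has O8-C2 at 1.98 Å in the transition state, set against an O8-C2 distance of 1.43 Å at the path's end. The blind forecast of 1.94 Å for O8-C2 in the transition state was 0.04 Å too short. What about the bond to chlorine? Here the computation returns C2-Cl7 at 1.80 Å at the path's start, and then a C2-Cl7 distance of 2.25 Å in the transition structure. The forecast of 2.17 Å for C2-Cl7 came out 0.08 Å too short. The potential approximates ωB97M-V in def2-TZVPD.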